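Look first at what is drawn. The amino member reacts as `C/[CH:1]=[C:2](/N)[C:5](=[O:8])[NH:6]C>>C[CH:1]([C:2](N)=[C:5]=[O:8])[NH:6]C`, and the hydrogen member as `C/[CH:1]=[CH:2]\[C:5](=[O:8])[NH:6]C>>C[CH:1]([CH:2]=[C:5]=[O:8])[NH:6]C`. In both, the amide nitrogen N6 sits on the carbonyl carbon C5, and C5 is joined to C2 of the carbon-carbon double bond. What must happen? N6-C1 forms and N6-C5 breaks. In the drawn product C2-C1 drops to a single bond and C5-C2 rises to a double bond. Four of the labelled atoms make up the ring at the transition state, and O8 stands outside it. Where is the one change? It is the group on C2, an amino group or a hydrogen. C2 itself gains and loses no partner, but it lies between C1 and C5.

What would you expect from the structures alone? The forecaster reasoned that N6 needs an electrophilic C1 to bind to. It reasoned that an amino group on C2 would push electron density onto C1. The forecaster thought that the amino group would stabilise the reactant more than the transition state. It argued that the amino group would also destabilise the emerging ketene. The forecaster expected the hydrogen member to have the lower barrier by a moderate margin.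

A word on convention: energies are given in electronic energy at ωB97M-V/def2-TZVP//B3LYP-D3(BJ)/def2-SVP in the gas phase, unless something else is named, and a barrier is counted from the minimum at the reactant end of the path. On which member comes out below: the blind forecast that the hydrogen member would have the lower barrier holds: the barrier in electronic energy above the minimum at the reactant end of the path at ωB97M-V/def2-TZVP//B3LYP-D3(BJ)/def2-SVP in the gas phase for the hydrogen member, 58.5 kcal/mol, is lower than that for the amino member, 66.4 kcal/mol. The blind forecast of 4.0 kcal/mol for the gap by which the hydrogen member would lie below the other, both barriers taken in electronic energy above the minimum at the reactant end of the path at ωB97M-V/def2-TZVP//B3LYP-D3(BJ)/def2-SVP in the gas phase, came out 3.9 kcal/mol too small. Said from one member to the other, the barrier in electronic energy above the minimum at the reactant end of the path at ωB97M-V/def2-TZVP//B3LYP-D3(BJ)/def2-SVP in the gas phase of the amino member lies 7.9 kcal/mol above that of the hydrogen member.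

Now go to the two transition states. The group stands next to C1. The bond to ask about is the new one, and here N6-C1 at the transition state of the amino member, 1.93 Å, is shorter than that bond at the transition state of the hydrogen member, 1.97 Å. How do the two bonds to N6 stand within one member? In the calculation N6-C1 at the transition state of the amino member, 1.93 Å, is longer than N6-C5, 1.54 Å, and N6-C1 at the transition state of the hydrogen member, 1.97 Å, is longer than N6-C5, 1.55 Å. Before we speak of progress, note that by bond order is meant the Wiberg bond order in the IAO basis, at B3LYP-D3(BJ)/def2-SVP. With that settled, the two members are about the same in the N6-C5 distance, the share of its change in bond order that N6-C1 has made and the share of its change in bond order that N6-C5 has made, all at the transition state. As for the place on the path, the transition state is central in both members. Where does the step end? At the ketene, and there the reaction energy in electronic energy between the minima at the two ends of the path at ωB97M-V/def2-TZVP//B3LYP-D3(BJ)/def2-SVP in the gas phase for the amino member, 33.1 kcal/mol, is higher than that for the hydrogen member, 22.4 kcal/mol.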